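Let us begin at the reactant end of the path, before any bond has started to change. You have two molecules on the left of this scheme and one on the right: `COC(=O)[N-:6]/[N+:5](C)=[N:1]/C.c1csc([C:4]#[CH:2])c1>>COC(=O)[N:6]1[N:5](C)[N:1](C)[C:4](c2cccs2)=[CH:2]1`. As drawn, from left to right, this step is a 1,3-dipolar cycloaddition of an azimine to an alkyne.

What is the first molecule? Take it atom by atom. It holds an open chain of three nitrogens, N6, N5 and N1. N6 carries the formal negative charge and bears a methoxycarbonyl group, so the carbonyl carbon of that group sits directly on a reacting atom. N5, the middle nitrogen, carries the formal positive charge and bears a methyl group of its own. N1 bears a methyl group too, and a double bond joins it to N5. So every nitrogen of the chain has one substituent, and the two ends of the chain differ: the methoxycarbonyl group at N6, a methyl group at N1.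

And the second molecule? It is a terminal alkyne. C2 carries a hydrogen, and a triple bond joins it to C4. C4 carries a thiophene ring, attached through the ring carbon next to sulfur. So the two alkyne carbons differ as well: hydrogen on C2, the thiophene ring on C4.

Which atoms meet? Read it off the product. N1 is joined to C4, and N6 is joined to C2. Two bonds form, then: N1-C4 and N6-C2. The end of the chain with the methyl group takes the carbon with the thiophene ring, and the end with the methoxycarbonyl group takes the carbon with the hydrogen.

What happens to the bonds already there? N1-N5 drops to a single bond. C4-C2 drops to a double bond. N5-N6 is drawn as a single bond on both sides of the arrow. No bond breaks as drawn. The product is a ring closed through N6, N5, N1, C4 and C2, drawn without formal charges, and each nitrogen keeps its substituent: methyl groups on N1 and N5, the methoxycarbonyl group on N6.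

Between these two ends lies the saddle point, where the reacting atoms form a ring of five atoms, and from it the path was followed down to both ends.

Counted from the complex of the two partners, the energies are electronic, at B3LYP-D3(BJ)/def2-SVP in the gas phase; how far a bond has come is measured by the share made of its change in Wiberg bond order from end to end of the path. 14.5 kcal/mol is the barrier, -55.4 kcal/mol the reaction energy. At the saddle point N1-C4 measures 2.28 Å (bond order 0.27) and N6-C2 measures 2.04 Å (bond order 0.38). On the mean the two forming bonds have come 30% of their way at the saddle point; the 158 steps of its class computed alike show a median of 30%, eight of ten between 28% and 32%: this step lies inside that span. Up to a reaction energy of -51.5 kcal/mol, their median, these steps make up the more downhill half, with saddle points at a median of 29%; the other half at 30%: within a point of each other: in this class the two halves do not part; this step is of the more downhill half. Three classes computed alike, in the order of their median reaction energies, each with that median and with the median of how far the bonds have come at its saddle points: this step's class, 158 steps: -51.5 kcal/mol, 30%; a [2+2] cycloaddition of a ketene with an alkene to a cyclobutanone, 53 steps: -28.4 kcal/mol, 41%; a [1,7]-sigmatropic hydrogen shift, 67 steps: -3.7 kcal/mol, 49%. Within 2 points of the median of this step's class: there lie eight of ten or more of its steps, and so much a next step of the class has to allow for.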